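A: Start with the structure, `O=[CH:4][C:3](O)(O)[CH2:7][OH:9]`. C3 carries two hydroxyl groups, the formyl carbon C4 and the methylene carbon C7. C7 in turn holds the hydroxyl oxygen O9.

B: And the products are `O[C:3](O)=[CH2:7]` and `O=[CH:4][OH:9]`. Which bonds have to change for that?

A: C4-O9 forms. C3-C4 breaks and C7-O9 breaks. C3-C7 rises to a double bond. The formyl group and the hydroxyl group leave as one molecule, and the two hydroxyl groups stay on C3.

B: The four atoms C3, C4, O9 and C7 are all involved. What shape does that give the saddle point?

A: At the saddle point the reacting atoms form a ring of four atoms. The saddle point and the minima on both sides of it were optimised at B3LYP-D3(BJ)/def2-SVP, and every other level is a single point on those structures.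

B: Then two things are open. How high is the barrier at the geometry's own level, and what do the other levels make of it? State the convention before any number.

A: Here energies are given in electronic energy at B3LYP-D3(BJ)/def2-SVP in the gas phase, unless something else is named, and a barrier is counted from the minimum at the reactant end of the path. For this fragmentation, keeping the structures of the saddle point and of the minima on both sides as B3LYP-D3(BJ)/def2-SVP gave them, the barrier in electronic energy above the minimum at the reactant end of the path in the gas phase is 59.9 kcal/mol at B3LYP-D3(BJ)/def2-SVP, 60.2 kcal/mol at B3LYP/def2-SVP, 66.9 kcal/mol at M06-2X/def2-TZVP and 64.2 kcal/mol at ωB97M-V/def2-TZVP.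

B: The reaction energies, level by level?

A: The geometry's own level yields a reaction energy of -6.2 kcal/mol in electronic energy between the minima at the two ends of the path at B3LYP-D3(BJ)/def2-SVP in the gas phase. Leaving out the dispersion term, one finds a reaction energy of -7.8 kcal/mol in electronic energy between the minima at the two ends of the path at B3LYP/def2-SVP//B3LYP-D3(BJ)/def2-SVP in the gas phase. Next comes a reaction energy of -2.2 kcal/mol in electronic energy between the minima at the two ends of the path at M06-2X/def2-TZVP//B3LYP-D3(BJ)/def2-SVP in the gas phase. The remaining level returns a reaction energy of -2.3 kcal/mol in electronic energy between the minima at the two ends of the path at ωB97M-V/def2-TZVP//B3LYP-D3(BJ)/def2-SVP in the gas phase.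

B: Now the shifts of the barrier against the geometry's own level, in the same order. What does the dispersion term do?

A: On that point, at B3LYP-D3(BJ)/def2-SVP, in electronic energy, the D3(BJ) dispersion term moves the barrier, counted from the minimum at the reactant end of the path, by 0.4 kcal/mol, which counts as about the same.

B: And the two levels with the other basis set?

A: As for the former of them, in electronic energy in the gas phase, the change from B3LYP-D3(BJ)/def2-SVP to M06-2X/def2-TZVP//B3LYP-D3(BJ)/def2-SVP raises the barrier, counted from the minimum at the reactant end of the path, by 7.0 kcal/mol. As for the latter, in electronic energy in the gas phase, the change from B3LYP-D3(BJ)/def2-SVP to ωB97M-V/def2-TZVP//B3LYP-D3(BJ)/def2-SVP raises the barrier, counted from the minimum at the reactant end of the path, by 4.3 kcal/mol.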